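In `C[N:5]=[N+:6]=[N-:9].C1CC[C:2](=[CH2:8])C1>>C[N:5]1[N:6]=[N:9][CH2:8][C:2]12CCCC2` two bonds have to be made, N5-C2 and N9-C8, and no bond is drawn as lost outright. C2-C8 drops to a single bond, and N5-N6 drops to a single bond. The azide `C[N:5]=[N+:6]=[N-:9]` carries a methyl group on N5, and its far end is N9; the alkene `[CH2:8]=[C:2]1CCCC1` offers C2, a carbon of its ring, and C8, the methylene end. The new ring in `C[N:5]1[N:6]=[N:9][CH2:8][C:2]12CCCC2` holds five atoms, N5, N6, N9, C8 and C2, and C2 belongs to both rings of the product. The step drawn here, read from left to right, is a 1,3-dipolar cycloaddition of an azide to an alkene.

The saddle point and the minima on both sides were optimised at B3LYP-D3(BJ)/def2-SVP; every other level here is a single point on those geometries. At the saddle point the reacting atoms form a ring of five atoms. What height does each level assign to this one saddle point? How far apart do the levels lie? And what reaction energy does each give?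

Unless the sentence names something else, read every energy as electronic energy at B3LYP-D3(BJ)/def2-SVP in the gas phase and every barrier as measured from the separated molecules. The climb from the two molecules to the saddle point comes to a 15.0 kcal/mol barrier in electronic energy above the separated molecules at B3LYP-D3(BJ)/def2-SVP in the gas phase. With the basis set exchanged, the single point on that saddle point yields a 13.7 kcal/mol barrier in electronic energy above the separated molecules at B3LYP-D3(BJ)/6-31G(d)//B3LYP-D3(BJ)/def2-SVP in the gas phase. A change of functional on the original basis set brings a 15.0 kcal/mol barrier in electronic energy above the separated molecules at PBE0-D3(BJ)/def2-SVP//B3LYP-D3(BJ)/def2-SVP in the gas phase. A third functional on that basis set brings a 19.1 kcal/mol barrier in electronic energy above the separated molecules at ωB97X-D/def2-SVP//B3LYP-D3(BJ)/def2-SVP in the gas phase. The remaining level exchanges functional and basis set alike, and it yields a 24.1 kcal/mol barrier in electronic energy above the separated molecules at M06-2X/def2-TZVP//B3LYP-D3(BJ)/def2-SVP in the gas phase.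

The product side comes next. From the two reactants to the product, the calculation has a reaction energy of -27.8 kcal/mol in electronic energy between the separate, relaxed molecules of the two sides at B3LYP-D3(BJ)/def2-SVP in the gas phase. With the exchanged basis set the same two sides show a reaction energy of -29.3 kcal/mol in electronic energy between the separate, relaxed molecules of the two sides at B3LYP-D3(BJ)/6-31G(d)//B3LYP-D3(BJ)/def2-SVP in the gas phase. The second functional gives a reaction energy of -35.4 kcal/mol in electronic energy between the separate, relaxed molecules of the two sides at PBE0-D3(BJ)/def2-SVP//B3LYP-D3(BJ)/def2-SVP in the gas phase. The third functional on that basis set gives a reaction energy of -35.0 kcal/mol in electronic energy between the separate, relaxed molecules of the two sides at ωB97X-D/def2-SVP//B3LYP-D3(BJ)/def2-SVP in the gas phase. The remaining level gives a reaction energy of -27.8 kcal/mol in electronic energy between the separate, relaxed molecules of the two sides at M06-2X/def2-TZVP//B3LYP-D3(BJ)/def2-SVP in the gas phase.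

How far does each single point lie from the geometry's own level for the barrier? Begin with the exchanged basis set: set against B3LYP-D3(BJ)/def2-SVP, B3LYP-D3(BJ)/6-31G(d)//B3LYP-D3(BJ)/def2-SVP lowers the barrier, counted from the separated molecules, by 1.3 kcal/mol; both barriers are in electronic energy in the gas phase. For the second functional, set against B3LYP-D3(BJ)/def2-SVP, PBE0-D3(BJ)/def2-SVP//B3LYP-D3(BJ)/def2-SVP moves the barrier, counted from the separated molecules, by 0.0 kcal/mol: the two values count as about the same; both barriers are in electronic energy in the gas phase. For the third, set against B3LYP-D3(BJ)/def2-SVP, ωB97X-D/def2-SVP//B3LYP-D3(BJ)/def2-SVP raises the barrier, counted from the separated molecules, by 4.1 kcal/mol; both barriers are in electronic energy in the gas phase. For the level that exchanges both, set against B3LYP-D3(BJ)/def2-SVP, M06-2X/def2-TZVP//B3LYP-D3(BJ)/def2-SVP raises the barrier, counted from the separated molecules, by 9.1 kcal/mol; both barriers are in electronic energy in the gas phase.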